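Which end of this dipole bonds to which carbon of the alkene, and how high is the barrier each way?

Let us start with the drawings and leave energies aside for the moment. The dipole is the nitrile ylide `C[C:1]#[N+:3][CH2-:6]`. C1 carries a methyl group and is joined to N3, which bears the formal positive charge. N3 is joined in turn to C6, a bare methylene end with the formal negative charge. The alkene is `C[C:2](C1OCCO1)=[CH2:8]`. Its double bond joins C8, a plain methylene end, to C2, which carries a methyl group and a dioxolane ring. Each partner therefore has one substituted reacting carbon and one bare one.

Two bonds form in either case, and the ends can pair up in two ways. On the substituted carbon at unsubstituted carbon path the reaction is `C[C:1]#[N+:3][CH2-:6].C[C:2](C1OCCO1)=[CH2:8]>>C[C:1]1=[N:3][CH2:6][C@:2](C)(C2OCCO2)[CH2:8]1`: C1-C8 forms and C6-C2 forms. On the substituted carbon at substituted carbon path it is `C[C:1]#[N+:3][CH2-:6].C[C:2](C1OCCO1)=[CH2:8]>>C[C:1]1=[N:3][CH2:6][CH2:8][C@:2]1(C)C1OCCO1`: C1-C2 forms and C6-C8 forms. In both products C1 and N3 are joined by a double bond, and C2 is bonded to four carbons. The ring neighbours of C2 are C6 and C8 in one product, C1 and C8 in the other.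

Here is what one would expect from the structures alone. The forecaster reasoned that C1 would behave as the electrophilic end of the dipole and C6 as the nucleophilic, open end, but this polarity is probably mistaken, since in such a nitrile ylide the nitrile carbon, C1, is usually the nucleophilic end. It reasoned that bonding C1 to C2 would push the methyl group on C1 against the methyl and acetal groups on C2. The forecaster thought that the bare C6 should be the better partner for C2. It reasoned that the supposedly electrophilic C1 should prefer the terminal C8, which it pictured as the electron-richer alkene carbon. The forecaster argued that any positive character building at C2 would be supported by its methyl group and its acetal carbon, though it was probably mistaken about the acetal carbon, whose oxygens make it inductively electron-withdrawing. The forecaster expected that the path bonding C1 to C8 and C6 to C2 would have the lower barrier, and it expected a definite gap between the two paths.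

What follows is electronic energy at ωB97M-V/def2-TZVP on geometries from B3LYP-D3(BJ)/def2-SVP in the gas phase, with each barrier counted from the separated molecules, wherever nothing else is named. The blind forecast that the substituted carbon at unsubstituted carbon path would have the lower barrier does not hold: the barrier in electronic energy above the separated molecules at ωB97M-V/def2-TZVP//B3LYP-D3(BJ)/def2-SVP in the gas phase on the substituted carbon at unsubstituted carbon path, 6.4 kcal/mol, is higher than that on the substituted carbon at substituted carbon path, 5.1 kcal/mol. As to the size of the gap, the blind forecast of 3.0 kcal/mol for the gap by which the substituted carbon at unsubstituted carbon path would lie below the other, both barriers taken in electronic energy above the separated molecules at ωB97M-V/def2-TZVP//B3LYP-D3(BJ)/def2-SVP in the gas phase, came out 4.3 kcal/mol too large.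

Now let us walk up to each transition state, looking at the bonds that form. The bond orders are of Wiberg's kind, in the IAO basis, at B3LYP-D3(BJ)/def2-SVP. Take the pairing of C1 with C8 and C6 with C2, where the optimised structure has C1-C8 at 2.42 Å and C6-C2 at 2.56 Å at the transition state of the substituted carbon at unsubstituted carbon path. In terms of bond order, C1-C8 has made 24% of its change in bond order, and C6-C2 has made 21% of its change in bond order. At the transition state of the substituted carbon at unsubstituted carbon path, C1-C8 and C6-C2 are about equally far along. Comparing the two distances, C6-C2 at the transition state of the substituted carbon at unsubstituted carbon path, 2.56 Å, is longer than C1-C8, 2.42 Å.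

Then take the pairing of C1 with C2 and C6 with C8, whose optimised structure has C1-C2 at 2.46 Å and C6-C8 at 2.52 Å at the transition state of the substituted carbon at substituted carbon path. Here C1-C2 has made 21% of its change in bond order, and C6-C8 has made 24% of its change in bond order. At the transition state of the substituted carbon at substituted carbon path, C6-C8 and C1-C2 are about equally far along. Once again, set the two distances side by side: C6-C8 at the transition state of the substituted carbon at substituted carbon path, 2.52 Å, is longer than C1-C2, 2.46 Å. As for the position of the saddle points along the paths, the transition state is early in both paths.

Back to your question, with both paths measured from the same separated molecules. In the calculation, the barrier in electronic energy above the separated molecules at ωB97M-V/def2-TZVP//B3LYP-D3(BJ)/def2-SVP in the gas phase of the substituted carbon at substituted carbon path lies 1.3 kcal/mol below that of the substituted carbon at unsubstituted carbon path. The substituted carbon at substituted carbon path is favoured over the substituted carbon at unsubstituted carbon path, of the paths computed.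

Two further comparisons belong beside that one. Looking at the two products, the reaction energy in electronic energy between the separate, relaxed molecules of the two sides at ωB97M-V/def2-TZVP//B3LYP-D3(BJ)/def2-SVP in the gas phase on the substituted carbon at unsubstituted carbon path, -79.3 kcal/mol, and that on the substituted carbon at substituted carbon path, -78.8 kcal/mol, are about the same. One last pair of barriers is worth holding next to the first: the barrier in electronic energy above the separated molecules at B3LYP-D3(BJ)/def2-SVP in the gas phase on the substituted carbon at substituted carbon path, 1.7 kcal/mol, is lower than that on the substituted carbon at unsubstituted carbon path, 3.0 kcal/mol.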